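In `N#C[C:3]1=[CH:2]CC[CH:6]=[CH:4]1.C=C[CH:5]=[O:9]>>C=C[C@H:5]1[C@H:2]2CC[C@H:6]([CH:4]=[C:3]2C#N)[O:9]1`, a cyano group sits on C3, an inner carbon of the diene, and a vinyl group sits on C5, the carbonyl carbon of the second molecule. As drawn, from left to right, this step is a hetero-Diels-Alder reaction of a diene with a heterodienophile. The diene `N#C[C:3]1=[CH:2]CC[CH:6]=[CH:4]1` is a six-membered carbon ring that holds the double bonds C2-C3 and C4-C6, linked through the single bond C3-C4. Two methylene groups complete the ring between the end carbons C2 and C6, and each of these two reacting carbons bears one hydrogen. C4 also bears one hydrogen, while C3 carries the cyano group. The heterodienophile `C=C[CH:5]=[O:9]` is an aldehyde: C5-O9 is its carbon-oxygen double bond, C5 bears one hydrogen and the vinyl group, and O9 is bonded to C5 alone. The carbon-carbon double bond of the vinyl group stands outside the bonds that change, as does the cyano group. Two bonds form: C2-C5 joins one end of the diene to the carbonyl carbon, and C6-O9 joins the other end to the oxygen. In the same step, C2-C3, C4-C6 and C5-O9 each drop to a single bond, and C3-C4 rises to a double bond. The product `C=C[C@@H:5]1[O:9][C@H:6]2[CH:4]=[C:3](C#N)[C@@H:2]1CC2` has a new six-membered ring of C2, C3, C4, C6, O9 and C5. The two methylene groups bridge C2 and C6, which are the bridgeheads of a bicyclic skeleton. O9 is now an ether oxygen between C5 and C6, C5 bears the vinyl group, and the cyano group stands on the new double bond at C3. Barriers from the separated molecules, in electronic energy, in the gas phase, on geometries optimised at B3LYP-D3(BJ)/def2-SVP. The path computed for this step runs through the exo saddle point. This step's barrier is 21.1 kcal/mol at B3LYP-D3(BJ)/def2-SVP and 27.0 kcal/mol at ωB97M-V/def2-TZVP: it moves by +5.9 kcal/mol. In its class, 638 steps computed alike, the same change comes to +5.2 kcal/mol in the median and to between +1.3 kcal/mol and +9.4 kcal/mol in eight of ten: this step lies inside that span. The barrier at B3LYP-D3(BJ)/def2-SVP with the class's median added came within 4.2 kcal/mol of the barrier at ωB97M-V/def2-TZVP in eight of ten or more of these steps: allow for as much on a next step of the class. This step's own sum, 26.3 kcal/mol, misses its barrier at ωB97M-V/def2-TZVP by 0.7 kcal/mol: within the allowance.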